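Which bonds are new and which are gone when the two molecules of `COC(=O)[C:3](C#N)=[N+:1]=[N-:4].O=[N+]([O-])[CH:5]=[CH2:7]>>COC(=O)[C@@:3]1(C#N)[N:1]=[N:4][CH2:7][C@@H:5]1[N+](=O)[O-]` become one?

On the left side, C3 of `COC(=O)[C:3](C#N)=[N+:1]=[N-:4]` carries a methyl ester group and a cyano group, and it is the carbon end of the diazo unit, with a formal positive charge on N1 and a formal negative charge on the terminal nitrogen N4. The partner is nitroethene, `[CH2:7]=[CH:5][N+](=O)[O-]`: C5 carries the nitro group and one hydrogen, and C7 is the methylene end of the double bond C5-C7.

The step drawn here, read from left to right, is a 1,3-dipolar cycloaddition of a diazo compound to an alkene.

The right side holds one molecule, `COC(=O)[C@@:3]1(C#N)[N:1]=[N:4][CH2:7][C@@H:5]1[N+](=O)[O-]`. Two bonds form in it. The new bond C3-C5 links the carbon that bears the ester and cyano groups to the carbon that bears the nitro group. The new bond N4-C7 links the terminal nitrogen to the methylene carbon. C3-N1 drops to a single bond, and C5-C7 drops to a single bond. C3, N1, N4, C7 and C5 make up a ring of five atoms. N1 and N4 carry no formal charge in the product, where the nitro group holds the only formal charges. C3 and C5 are stereocentres of the product, and the drawing fixes the configuration at each of them.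

Each reaction energy is the difference between the separate, relaxed molecules of the two sides: what the product side has, less what the reactant side has; the level is B3LYP-D3(BJ)/def2-SVP in the gas phase, for geometries and harmonic frequencies too; the class is one in which two molecules become one. The correction of this step is +3.6 kcal/mol: its reaction energy is -20.0 kcal/mol in electronic energy and -16.4 kcal/mol with zero-point energy. Every vibration keeps some energy even at absolute zero, its zero-point energy; one molecule made from two has more vibrations than the two had together. Over 22,029 computed steps of every class in which two molecules become one (up to 28 non-hydrogen atoms), around a median of +4.5 kcal/mol, four in five of the corrections lie from +3.4 kcal/mol to +5.6 kcal/mol; a step of an unknown class can go by this: add 4.5 kcal/mol to its electronic reaction energy, give or take 1.1 kcal/mol. That margin comes from the classes counted, most of them cycloadditions, and holds less often outside them. The 719 steps counted for this class have their median correction at +4.9 kcal/mol, and four in five of the corrections lie between +4.1 kcal/mol and +5.6 kcal/mol; this step lies under that range. To estimate the reaction energy with zero-point energy of a further step of this class, add 4.9 kcal/mol to its electronic reaction energy and allow 0.8 kcal/mol, that range's farthest reach from its median; what the margin covers is the correction's spread, not the error of a reaction energy. For this step the coarser estimate is -15.5 kcal/mol, the computed value -16.4 kcal/mol: 0.9 kcal/mol away, inside the coarser rule's margin of 1.1 kcal/mol. By the class's median, -20.0 kcal/mol plus 4.9 kcal/mol, the estimate for this step is -15.1 kcal/mol: a gap of 1.3 kcal/mol to the computed -16.4 kcal/mol, outside the class's margin of 0.8 kcal/mol; here the coarser rule comes nearer.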